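How high is the barrier of this one step? I write the step down: `[C@@H:9]1([C@H:7]([O:1][C:2](=[O:8])C)[C@@H]2OC(C)(OC2)C)OC(C)(O[C@H]1c1n(Cc2ccccc2)c(c(n1)-c1ccccc1)-c1ccccc1)C>>[OH:8][C:2](C)=[O:1].c1cccc(c1)Cn1c(nc(-c2ccccc2)c1-c1ccccc1)[C@@H]1OC(C)(C)O/[C:9]1=[CH:7]/[C@@H]1OC(OC1)(C)C`. The drawing shows a loss of acetic acid from an acetate.

Now I list the drawn changes. O8-H9 forms. O1-C7 breaks. C9-H9 breaks. That makes one new bond and two lost. C2-O8 drops to a single bond. C2-O1 rises to a double bond. C7-C9 becomes a double bond.

Next I look at the neighbours of the reacting atoms. C7 carries O1 of the acetate, one hydrogen and a five-membered dioxolane ring. C9 is a member of a second five-membered ring, and one oxygen of that ring is bonded directly to C9. Each ring has two methyl groups on the carbon between its oxygens. The ring carbon next to C9 bears an imidazole with two phenyl groups and a benzyl group on nitrogen. H9 stands on C9. O8 is the doubly bonded oxygen of the acetate. So the acetate gives up C7 at O1 and takes H9 at O8.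

That leaves me with open questions. How long is O1-C7 at the transition state? How long are the two bonds to H9 there? What do the bond orders around C2 and between C7 and C9 look like?

I take the bond to C7 on its own. The optimised structures have O1-C7 of length 1.44 Å at the path's reactant end and O1-C7 at 2.04 Å at the saddle point. For H9 on carbon I read C9-H9 at 1.09 Å in the path's first minimum and C9-H9 at 1.29 Å at the transition state. For H9 on oxygen I read O8-H9 at 1.33 Å at the transition state and O8-H9 at 0.98 Å at the end of the path.

Now the bond orders: GFN2-xTB supplied the Wiberg bond orders. The three bonds on my list carry a bond order of 0.29 for O1-C7 in the transition state, a bond order of 0.46 for C9-H9 and a bond order of 0.35 for O8-H9. Around C2 the acetate shows a bond order of 1.41 for C2-O8 and a bond order of 1.48 for C2-O1. Between the two carbons I find a bond order of 1.35 for C7-C9.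

I turn to the energies. Behind the structures and energies stands a neural network potential named OrbMol v2. The potential aims to copy ωB97M-V with def2-TZVPD. A small network taught on like steps at the potential's target DFT level adjusted the electronic energies and left the geometries unchanged. For this step, barriers count from the minimum on the reactant side, in gas-phase electronic energy. The step costs an activation barrier of 49.9 kcal/mol. Where does the step end? The calculation puts it at a 1.1 kcal/mol reaction energy, between the minima at either end, where the products lie together as one complex. One starting conformer underlies the barrier. Zero-point energy is left out of the electronic energies, while a hydrogen moves in this step.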